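The bonds to be made and broken are read off the atom labels of `N[C:7](O)=[O:6].C[C:4](C)=[NH:5]>>C[C:4]1(C)[O:6][C:7](N)(O)[NH:5]1`. In this step a carbon-nitrogen bond forms, a carbon-oxygen bond forms, a carbon-nitrogen double bond becomes a single bond and a carbon-oxygen double bond becomes a single bond; the steps of its class, steps that start from two molecules, taken from a public data set and computed anew, all share this pattern of bonds between the same elements. The class takes in which changing bonds share an atom and leaves out all else in a structure; in size the members go up to 9 non-hydrogen atoms. One partner, `N[C:7](=[O:6])O`, is carbamic acid. Its carbon C7 carries an amino group, a hydroxyl group and O6, which is joined to it by a double bond. The other partner, `C[C:4](C)=[NH:5]`, is the imine of acetone: C4 carries two methyl groups and a double bond to N5, and N5 carries one hydrogen. Each partner brings one double bond between carbon and a heteroatom to the step. N5-C7 forms, joining the imine nitrogen to the carbon of the acid. C4-O6 forms, joining the imine carbon to the doubly bonded oxygen of the acid. C7-O6 drops to a single bond, and C4-N5 drops to a single bond. The reacting atoms are C4, N5, C7 and O6, and at the saddle point they form a ring of four atoms. What is new in the product, `C[C:4]1(C)[NH:5][C:7](N)(O)[O:6]1`, is a four-membered ring in which C4 stands opposite C7 and N5 opposite O6. C4 now bears two methyl groups, N5 and O6; C7 bears the amino group, the hydroxyl group, N5 and O6; N5 bears one hydrogen and O6 none. Counted from the separated molecules: electronic energies, gas phase, geometries from B3LYP-D3(BJ)/def2-SVP throughout. -1.5 kcal/mol: by so much this step's barrier moves from M06-2X/def2-TZVP, 50.9 kcal/mol, to ωB97M-V/def2-TZVP, 49.4 kcal/mol. Of its class 88 steps are computed alike: for them that move has a median of -1.5 kcal/mol, and eight of ten lie between -2.3 kcal/mol and -0.9 kcal/mol: this step lies inside that span. Take the barrier at M06-2X/def2-TZVP of a next step computed alike and add the median of its class; the barrier at ωB97M-V/def2-TZVP should lie within 0.8 kcal/mol of that: eight of ten or more of the counted steps lay inside. This step's own barriers, 50.9 kcal/mol at M06-2X/def2-TZVP and 49.4 kcal/mol at ωB97M-V/def2-TZVP, differ by 1.5 kcal/mol; once the median is added the distance is 0.0 kcal/mol (the sum: 49.4 kcal/mol): within the allowance. This step belongs to the 88 steps counted.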